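`C[C:9](C)=[N+:3](C1CC1)[B-:8](F)(F)[CH2:5][CH:6]=[CH2:4]>>C[C:9](C)([CH2:4][CH:6]=[CH2:5])[N:3](C1CC1)[B:8](F)F`

`C[C:9](C)=[N+:3](C(F)F)[B-:8](F)(F)[CH2:5][CH:6]=[CH2:4]>>C[C:9](C)([CH2:4][CH:6]=[CH2:5])[N:3](C(F)F)[B:8](F)F`

The pair shown is made of two reactions of a single class: each time, from left to right as drawn, a transfer of the allyl group from boron to the imine carbon within the adduct of an allylborane with an imine, over a ring of six, giving an aminoborane.

The one change between the two structures is the group on N3: a cyclopropyl ring in the cyclopropyl member, a difluoromethyl group in the difluoromethyl member. Everything else in these notes goes for both members, so I write it once.

Left-hand side: a single adduct with formal charges, plus on N3 and minus on B8. N3 is bonded to B8 and to C9, and C9 carries two methyl groups. B8 carries two fluorines and an allyl chain, attached through C5, with C6 in the middle and C4 at the far end.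

Right-hand side: a single aminoborane with no formal charges. C9 now carries the allyl chain, attached through C4, and C5 is the free end of the chain. B8 has three neighbours: N3 and the two fluorines.

Bond changes: C4-C9 forms, a new carbon-carbon bond. C5-B8 breaks. N3-C9 drops to a single bond, C4-C6 drops to a single bond, and C6-C5 rises to a double bond.

Where the group sits: on N3 on each side, directly on an atom whose bonds change. The neighbours of N3 are C9 and B8, and the allyl carbons C4, C5 and C6 are further off.

The same structures, those optimised in the gas phase, are used in both media; the level B3LYP-D3(BJ)/def2-SVP and electronic energy are common to the four reaction energies; either member's reaction energy is a difference between the reactant and the product, each at its lowest located minimum: right-hand side less left-hand side; lower means more negative or less positive, and a lower member is named only where the two differ by more than 1.0 kcal/mol.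

In the gas phase the reaction energy of the cyclopropyl member is -15.5 kcal/mol and that of the difluoromethyl member -21.3 kcal/mol; the two differ by 5.8 kcal/mol, with the difluoromethyl member the lower.

The cyclopropyl member's reaction energy in a conductor-like polarizable continuum model of acetonitrile amounts to -9.2 kcal/mol, the difluoromethyl member's to -15.5 kcal/mol; the difluoromethyl member's reaction energy is the lower of the two, by 6.3 kcal/mol.

Subtracting the cyclopropyl member's reaction energy from the difluoromethyl member's gives the energy of a formal exchange: the difluoromethyl member's reaction forwards, the cyclopropyl member's backwards.

Between the gas phase and the conductor-like model of acetonitrile the shifts in reaction energy are +6.3 kcal/mol for the cyclopropyl member, +5.8 kcal/mol for the difluoromethyl member; the difference between the two changes by 0.5 kcal/mol, from -5.8 kcal/mol to -6.3 kcal/mol.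

From 134 reactions of this class 182 pairs were formed and counted: the median sizes are 5.5 kcal/mol for the shift of a reaction energy and 0.6 kcal/mol for the change of a difference; in eight pairs out of ten the change stays at 1.2 kcal/mol or less; for the 102 pairs that can be ranked in the gas phase, the ranking in the conductor-like model of acetonitrile is the same in 86, reversed in none and too close to call in 16; this pair is one of the pairs counted for the class.

Looking ahead to the next pair of this class, carry the difference in the gas phase over unchanged; eight times out of ten the difference in the conductor-like model of acetonitrile lies within 1.2 kcal/mol of that; the lower member stays the lower in 86 of 102 pairs that can be ranked; a difference changes by 0.6 kcal/mol in the median, a reaction energy on its own shifts by 5.5 kcal/mol: at least twice as much; agreement between the two settings is counted; the accuracy of the continuum model is a separate matter.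

This pair: a change of 0.5 kcal/mol in the difference, within the 1.2 kcal/mol that covers eight pairs in ten; and the difluoromethyl member keeps the lower reaction energy from the gas phase to the conductor-like model of acetonitrile.

How often such an estimate holds was counted on some computed cases of the class; for further cases it may hold less often.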